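`[CH3:3][OH:6].CC(C)OC[C:7](C)=[O:5]>>[CH2:3]=[O:6].CC(C)OC[C@H:7](C)[OH:5]`

`[CH3:3][OH:6].CC(C)(C)OC[C:7](C)=[O:5]>>[CH2:3]=[O:6].CC(C)(C)OC[C@H:7](C)[OH:5]`

The pair shown is made of two reactions of a single class: from left to right as drawn, an uncatalysed transfer of two hydrogens from an alcohol to a carbonyl group each time.

Both reactions have methanol on the left-hand side and formaldehyde on the right-hand side. Beside the methanol stands a ketone, whose carbonyl carbon C7 bears a methyl group and a methylene carbon tied to an ether oxygen. Beside the formaldehyde stands a secondary alcohol, with C7 now carrying the former H3 and a hydroxyl group. Reading across the arrow, the right-hand side has two bonds that the left-hand side lacks, H3-C7 and H6-O5, and two are gone, H3-C3 and O6-H6. C3-O6 rises to a double bond and C7-O5 drops to a single bond. The two reactions differ in one group, the alkyl end of the ether: the isopropoxy member has an isopropyl group on the ether oxygen, and the tert-butoxy member has a tert-butyl group there. On each side of each reaction this group sits further off from the atoms whose bonds change: it is on the ether oxygen, that oxygen is on the methylene carbon, and the methylene carbon is on C7.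

The reaction energies compared come from the single level B3LYP-D3(BJ)/def2-SVP, for the gas phase; reaction energies are ranked with their signs, the more negative being the lower, and not ranked at 1.0 kcal/mol or less apart; the structures of reactants and products were optimised once, at B3LYP-D3(BJ)/def2-SVP, and their harmonic frequencies come from that level too; for both members the reaction energy is taken between the separate, relaxed molecules of the two sides, right-hand side less left-hand side; the conditions behind a free energy are an ideal gas at 1 atm for each molecule, and 298.15 K.

The isopropoxy member has a reaction energy of 4.9 kcal/mol in electronic energy, the tert-butoxy member one of 5.3 kcal/mol: a difference of 0.4 kcal/mol, too close to call.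

In free energy, 6.7 kcal/mol is computed as the reaction energy of the isopropoxy member, 7.8 kcal/mol as that of the tert-butoxy member; the difference comes to 1.1 kcal/mol, and the lower value belongs to the isopropoxy member.

Subtracting the isopropoxy member's reaction energy from the tert-butoxy member's gives the energy of a formal exchange: the tert-butoxy member's reaction forwards, the isopropoxy member's backwards.

Between electronic energy and free energy the shifts in reaction energy are +1.8 kcal/mol for the isopropoxy member, +2.5 kcal/mol for the tert-butoxy member; the difference between the two changes by 0.7 kcal/mol, from +0.4 kcal/mol to +1.1 kcal/mol.

Within the class (242 counted pairs from 215 reactions), this change of the kind of energy shifts a reaction energy by 0.9 kcal/mol and the difference within a pair by 0.4 kcal/mol, median sizes; in eight pairs out of ten the difference changes by at most 0.9 kcal/mol; 153 pairs can be ranked in electronic energy, and in free energy the ranking is unchanged in 142, reversed in none and lost, as too close, in 11; this pair was itself counted.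

For one more pair from the class, take the difference in free energy to be its value in electronic energy: within 0.9 kcal/mol of that value eight times out of ten; in 142 of the 153 ranked pairs the lower member stays the same; one reaction energy alone shifts by 0.9 kcal/mol in the median, at least double the 0.4 kcal/mol of a difference; the counts compare one setting with the other and give no verdict on the harmonic treatment.

This pair: a change of 0.7 kcal/mol in the difference, within the 0.9 kcal/mol that covers eight pairs in ten; the call is too close in electronic energy; in free energy the lower reaction energy belongs to the isopropoxy member.

How often such an estimate holds was counted on some computed cases of the class; for further cases it may hold less often.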